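What can be read from the drawings, and what can be read from them alone? In `O=[C:6]=[CH:7]Br`, C6 carries a doubly bonded oxygen and a double bond to C7, and nothing else. C7 carries the bromine and a hydrogen. In `COC[CH:9]=[O:2]`, C9 is the aldehyde carbon: it holds a hydrogen, O2 by a double bond, and a methylene group that bears the methoxy group. Neither partner has a ring. The product `COC[C@@H]1OC(=O)[C@H]1Br` holds a four-membered ring of three carbons and one oxygen.

Now lay the two ends of the reaction side by side. Two bonds form, C7-C9 and C6-O2. C7-C6 drops to a single bond, and C9-O2 drops to a single bond. The ring runs from C6 to C7, on to C9, on to O2 and back to C6. The bromine stays on C7, the methoxy-bearing methylene stays on C9, and C6 keeps its doubly bonded oxygen.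

That much is bookkeeping, and a sceptic asks what it leaves open. Where on the path does the transition state lie? How high is it? Does the path pause anywhere at an intermediate? And do C7-C9 and C6-O2 change together, or one after the other?

Any number needs its terms, and here the level is B3LYP-D3(BJ)/def2-SVP in the gas phase and the energies are given in electronic energy, unless something else is named; a barrier is counted from the complex of the two partners. Likewise, bond orders are Wiberg bond orders in the IAO basis.

What is there to look at near the reactant end? The two gaps that have to close, C7 to C9 and C6 to O2, and the energy of the pair of partners at that point. 2% into the stretch of the path in which the bonds change, the electronic energy at B3LYP-D3(BJ)/def2-SVP in the gas phase stands at 9.7 kcal/mol above the complex of the two partners; C7-C9 is 2.68 Å long (bond order 0.04), C6-O2 is 2.28 Å long (0.08).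

The next thing to establish is the place of the summit, and only then its height. The transition state lies at 32% of the stretch of the path in which the bonds change. A place on the path is one measure, and the state of the bonds is another, so the sceptic asks for that second measure too. Judged by how far the bond changes have come, the transition state is early.

How high is this summit? In the calculation, the climb comes out as a barrier of 19.6 kcal/mol in electronic energy above the complex of the two partners at B3LYP-D3(BJ)/def2-SVP in the gas phase. A single method is a single witness; the second witness reports a barrier of 21.9 kcal/mol in electronic energy above the complex of the two partners at ωB97M-V/def2-TZVP//B3LYP-D3(BJ)/def2-SVP in the gas phase.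

Does the path pause anywhere at an intermediate? The path runs in one stage.

That leaves the two new bonds, and each has to be asked separately where its own change passes the middle. C7-C9 reaches half of its change at 43% of the stretch of the path in which the bonds change, and C6-O2 reaches half of its change at 35% of that stretch.

Toward the product end, the thing to inspect is the ring itself: how short its two new links are by now, how much bond order they carry, and where the energy stands against the complex. 74% into the stretch of the path in which the bonds change, the electronic energy at B3LYP-D3(BJ)/def2-SVP in the gas phase stands at 1.5 kcal/mol below the complex of the two partners; C7-C9 is 1.73 Å long (bond order 0.87), C6-O2 is 1.40 Å long (0.93).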